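`C=CC[N+:2](=[CH2:4])[O-:7].C1C[CH:9]=[CH:3]O1`

Swap the allyl group on N2 for a (methoxycarbonyl)methyl group: what happens to the barrier of this step, and what happens at its transition state?

Start with the allyl member as drawn: `C=CC[N+:2](=[CH2:4])[O-:7].C1C[CH:9]=[CH:3]O1>>C=CC[N:2]1[CH2:4][C@H:9]2CCO[C@H:3]2[O:7]1`. The dipole is `C=CC[N+:2](=[CH2:4])[O-:7]` and its partner is the ring alkene `C1C[CH:9]=[CH:3]O1`. Reading the atoms off: N2 is bonded to C4 and to O7, and C9 and C3 are the two alkene carbons, with C3 the one attached to the ring oxygen. Two bonds form, C4-C9 and O7-C3, and a new ring of five atoms closes through N2, C4, C9, C3 and O7, fused to the ring that the alkene brought along.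

The other member is `COC(=O)C[N+:2](=[CH2:4])[O-:7]`, with the same partner. The change sits on N2, the middle atom of the dipole. N2 gains no bond here, but its two neighbours, C4 and O7, each gain one. In both members a methylene carbon joins N2 to the rest of the group: the double bond in one, the ester group in the other.

Open questions: what does this change do to the barrier, and does it reach the two new bonds at the saddle point?

Barrier to begin with. Energies are given in electronic energy at ωB97M-V/def2-TZVP//B3LYP-D3(BJ)/def2-SVP in the gas phase and a barrier is counted from the separated molecules, unless something else is named. From the allyl member to the (methoxycarbonyl)methyl member the barrier in electronic energy above the separated molecules at ωB97M-V/def2-TZVP//B3LYP-D3(BJ)/def2-SVP in the gas phase goes down by 1.2 kcal/mol, from 11.1 kcal/mol to 9.9 kcal/mol.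

Now the saddle point of each member. In each, the reacting atoms form a ring of five atoms, and the shape is exo. For bond progress and charges, bond orders are Wiberg bond orders in the IAO basis and charges are IAO charges, at B3LYP-D3(BJ)/def2-SVP. Along the path, the transition state is early in both members.

How much of its change in bond order has C4-C9 made in each member, how much has O7-C3 made, and what charge sits on C4, O7, C9 and C3? The two members are about the same in the share of its change in bond order that C4-C9 has made, the share of its change in bond order that O7-C3 has made, the charge on C4, the charge on O7, the charge on C9 and the charge on C3, all at the transition state.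

The step ends at `C=CC[N:2]1[CH2:4][C@H:9]2CCO[C@H:3]2[O:7]1` for the allyl member and at `COC(=O)C[N:2]1[CH2:4][C@H:9]2CCO[C@H:3]2[O:7]1` for the other, with the varied group still on N2. For the energy of that step, the reaction energy in electronic energy between the separate, relaxed molecules of the two sides at ωB97M-V/def2-TZVP//B3LYP-D3(BJ)/def2-SVP in the gas phase for the allyl member, -41.4 kcal/mol, and that for the (methoxycarbonyl)methyl member, -42.4 kcal/mol, are about the same.

Last, for the level of the geometries, the barrier in electronic energy above the separated molecules at B3LYP-D3(BJ)/def2-SVP in the gas phase for the allyl member, 5.8 kcal/mol, is higher than that for the (methoxycarbonyl)methyl member, 3.5 kcal/mol.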